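The question is what the two sides of `O=[C:9]=[CH:3]Cl.CC(Cl)=[C:5]=[O:6]>>C/C(Cl)=[C:5]1/[C@H:3](Cl)[C:9](=O)[O:6]1` are, which bonds between the labelled atoms are new, and where this step stands in its class. C3 of `O=[C:9]=[CH:3]Cl` carries a chlorine and a hydrogen and is doubly bonded to C9, which bears a terminal oxygen. C5 of `CC(Cl)=[C:5]=[O:6]` is doubly bonded to O6 and to a carbon carrying a chlorine and a methyl group. As drawn, from left to right, this step is a [2+2] cycloaddition of two ketenes to a 4-alkylidene beta-lactone (the diketene type). The product `C/C(Cl)=[C:5]1/[C@H:3](Cl)[C:9](=O)[O:6]1` holds a four-membered ring with one oxygen in it. C3-C5 is a new bond between the two ketene units, and C9-O6 closes the ring. C3-C9 drops to a single bond, and C5-O6 drops to a single bond. No bond breaks outright. C3 is drawn as a stereocentre, and C9 is the carbonyl carbon of the lactone. All energies are electronic energies in the gas phase; by reaction energy is meant the difference between the separate, relaxed molecules of the two sides; one set of geometries, optimised at B3LYP-D3(BJ)/def2-SVP, serves both levels. From B3LYP-D3(BJ)/def2-SVP to B3LYP-D3(BJ)/def2-TZVP this step's reaction energy goes from -39.9 kcal/mol to -33.8 kcal/mol, a shift of +6.1 kcal/mol. In this class, with 134 steps counted, the same change of level shifts the reaction energy by +6.4 kcal/mol in the median, by +5.9 kcal/mol to +7.2 kcal/mol in eight of ten; this step is among those counted and lies inside that span. As to a further step of the class, the reaction energy at B3LYP-D3(BJ)/def2-TZVP is estimated as the one at B3LYP-D3(BJ)/def2-SVP plus 6.4 kcal/mol, with a margin of 0.8 kcal/mol (how far that span reaches from its median); the margin is on the shift between the two levels alone, not on how accurate either level is. Worked on this step, -39.9 kcal/mol plus 6.4 kcal/mol makes -33.5 kcal/mol; the calculation at B3LYP-D3(BJ)/def2-TZVP has -33.8 kcal/mol, a gap of 0.3 kcal/mol, inside the margin. B3LYP-D3(BJ)/def2-TZVP puts this step's reaction energy too high: on the same geometries ωB97M-V/def2-TZVP gives -40.2 kcal/mol.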